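`N#C[C:9]#[N+:4][O-:5].C1CC[C:3](=[S:2])C1`

Start with the ring of five atoms in which the bonds change: C9, N4 and O5 from one molecule, S2 and C3 from the other. Here is the reaction as drawn: `N#C[C:9]#[N+:4][O-:5].C1CC[C:3](=[S:2])C1>>N#C[C:9]1=[N:4][O:5][C:3]2(CCCC2)[S:2]1`. On the left you have `N#C[C:9]#[N+:4][O-:5]`, where C9 carries the cyano group, N4 bears the formal plus charge and O5 the formal minus charge. Beside it you have `[S:2]=[C:3]1CCCC1`, a carbon ring in which C3 holds S2 by a double bond. The step drawn here, read from left to right, is a 1,3-dipolar cycloaddition of a nitrile oxide to a thiocarbonyl group.

Now read the drawing with me. Two bonds form, C9-S2 and O5-C3, and these two close the ring. S2-C3 drops to a single bond. C9-N4 drops to a double bond. In the product on the right, S2 stands between C3 and C9, and O5 stands between N4 and C3. The cyano group stays on C9 on both sides of the arrow. C3 now belongs to both rings, the old carbon ring and the new one, and it carries O5 and S2. You can also see that the formal charges on N4 and O5 are gone. The drawing tells you which atoms end up joined. For the rest you need the calculation.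

For all that comes next, the level is B3LYP-D3(BJ)/def2-SVP in the gas phase, the energies are given in electronic energy and a barrier is counted from the complex of the two partners, unless something else is named. By bond order is meant the Wiberg bond order in the IAO basis.

Now walk along the path, and keep your eye on two pairs of atoms, S2 with C9 and O5 with C3. 2% into the stretch of the path in which the bonds change, the electronic energy at B3LYP-D3(BJ)/def2-SVP in the gas phase stands at 5.7 kcal/mol above the complex of the two partners; C9-S2 is 2.69 Å long (bond order 0.08), O5-C3 is 2.77 Å long (0.04).

How high is the barrier on this path? The calculation finds a 9.1 kcal/mol barrier at B3LYP-D3(BJ)/def2-SVP in the gas phase, in electronic energy, above the complex of the two partners. Right beside it stands an 11.1 kcal/mol barrier at ωB97M-V/def2-TZVP//B3LYP-D3(BJ)/def2-SVP in the gas phase, in electronic energy, above the complex of the two partners.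

Where does the transition state lie? 26% of the stretch of the path in which the bonds change lies before the transition state. How far have the bond changes come there? Judged by how far the bond changes have come at the transition state, 23% on average (under 40% early, over 60% late), the transition state is early; the per cent of the stretch says where it lies on the way, which is another measure.

Do the two new bonds change together or one after the other? Along the path O5-C3 lags behind C9-S2. Take each new bond in turn. C9-S2 has made half of its change by 39% of the stretch of the path in which the bonds change, and O5-C3 has made half of its change by 63% of that stretch. Along the path the bonds change in one stage.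

Now cross the saddle point and look at C9-S2 and O5-C3 once more. 75% into the stretch of the path in which the bonds change, the electronic energy at B3LYP-D3(BJ)/def2-SVP in the gas phase stands at 10.7 kcal/mol below the complex of the two partners; C9-S2 is 1.87 Å long (bond order 0.90), O5-C3 is 1.96 Å long (0.57). The point at 75% of that stretch is not the path's end: its energy stands 19.3 kcal/mol above the minimum at the product end of the path. The step comes out with a -30.0 kcal/mol reaction energy at B3LYP-D3(BJ)/def2-SVP in the gas phase, in electronic energy, between the minima at the two ends of the path. On the same geometries the more reliable ωB97M-V/def2-TZVP gives this step a reaction energy of -42.4 kcal/mol.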